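The groups on the reacting atoms are the place to begin, so here is the reaction as drawn: `C/[N+:8]([CH2-:4])=[CH:6]\C.COC(=O)CC[C:7]#[CH:1]>>COC(=O)CC[C:7]1=[CH:1][CH2:4][N:8](C)[C@@H:6]1C`. In the left-hand molecule, N8 carries a methyl group and the formal positive charge. C4, next to it, is a bare methylene end with the formal negative charge. C6 is double-bonded to N8 and has one hydrogen and one methyl group. In the other molecule, C1 is the end of the triple bond and has a single hydrogen on it. C7 carries a two-carbon chain that ends in the methyl ester group.

As drawn, from left to right, this step is a 1,3-dipolar cycloaddition of an azomethine ylide to an alkyne.

C6-C7 and C4-C1 are the two new bonds. C6 carries a methyl group and C7 carries the ester chain, so the two carbons with substituents become neighbours. C4 ends up as a methylene group between C1 and N8. The product as drawn holds a five-membered ring with one nitrogen in it. C6-N8 drops to a single bond. C7-C1 is drawn triple on the left and double on the right, and C1 keeps its hydrogen. C6 comes out as a stereocentre, drawn with one definite hand. The ester group itself is the same on both sides of the arrow.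

To follow the path, unless the sentence names something else, read every energy as electronic energy at B3LYP-D3(BJ)/def2-SVP in the gas phase and every barrier as measured from the complex of the two partners. Here, by bond order is meant the Wiberg bond order in the IAO basis.

Where does the transition state lie? The transition state lies at 24% of the stretch of the path in which the bonds change. How high is the climb to it? The calculation finds a 2.7 kcal/mol barrier at B3LYP-D3(BJ)/def2-SVP in the gas phase, in electronic energy, above the complex of the two partners. A repeat with a second method gives a 3.6 kcal/mol barrier at ωB97M-V/def2-TZVP//B3LYP-D3(BJ)/def2-SVP in the gas phase, in electronic energy, above the complex of the two partners. Is the transition state early or late? Early or late is judged here by the bond orders: on average the two forming bonds have come 16% of their way at the transition state (early under 40%, late over 60%), which makes it early; the place on the way, in per cent of the stretch, is a second measure. The path runs in one stage.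

The atoms to watch on the way are C6 and C7, and C4 and C1. 25% of the way along the stretch of the path in which the bonds change, the electronic energy at B3LYP-D3(BJ)/def2-SVP in the gas phase lies 2.8 kcal/mol above the complex of the two partners; C6-C7 measures 2.59 Å (bond order 0.17), C4-C1 measures 2.51 Å (0.21).

Stay with the same four atoms, C6, C7, C4 and C1, for a second look. 97% of the way along that stretch, the energy lies at -60.5 kcal/mol; C6-C7 measures 1.72 Å (bond order 0.90), C4-C1 measures 1.61 Å (0.96).

From the point at 97% of that stretch the energy has 15.2 kcal/mol yet to fall to the minimum at the product end of the path. For the step as a whole the calculation gives a -75.7 kcal/mol reaction energy at B3LYP-D3(BJ)/def2-SVP in the gas phase, in electronic energy, between the minima at the two ends of the path.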